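`C=C[C:6]#[N+:2][O-:3].COC(=O)[C:8]1=[CH:7]C(=O)C=CC1=O`

Look at the ring of five atoms in which the bonds change at the transition state: C6, N2 and O3 from one partner, C7 and C8 from the other. Where do these atoms sit in the drawn molecules? C6, N2 and O3 form the chain of `C=C[C:6]#[N+:2][O-:3]`. C6 carries the vinyl group, N2 has the formal positive charge and O3 the formal negative charge. C7 and C8 are the two carbons of a ring double bond in `COC(=O)[C:8]1=[CH:7]C(=O)C=CC1=O`, a six-membered ring with two ketone groups. C8 carries the methyl ester group, and C7 carries a hydrogen.

The step drawn here, read from left to right, is a 1,3-dipolar cycloaddition of a nitrile oxide to an alkene.

What has to change on the way to `C=C[C:6]1=[N:2][O:3][C@:8]2(C(=O)OC)C(=O)C=CC(=O)[C@H:7]12`? Follow the atoms and you can read it off the drawings. Two bonds form, C6-C7 and O3-C8. C7-C8 drops to a single bond, and the new five-membered ring shares that bond with the six-membered ring. C6-N2 is drawn triple in `C=C[C:6]#[N+:2][O-:3]` and double in `C=C[C:6]1=[N:2][O:3][C@:8]2(C(=O)OC)C(=O)C=CC(=O)[C@H:7]12`. N2-O3 is drawn single on both sides. C6 keeps its vinyl group, C8 keeps its ester group, and C7 keeps its hydrogen.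

That leaves you with some open questions. Where on the path does the transition state lie? How high is it? Does the path pass through an intermediate? And do C6-C7 and O3-C8 change together or one after the other?

We need two conventions before we walk the path. Unless something else is named, an energy here is an electronic energy at B3LYP-D3(BJ)/def2-SVP in the gas phase, and a barrier is counted from the complex of the two partners. Also, by bond order is meant the Wiberg bond order in the IAO basis, by charge the IAO charge.

We will stop at two points on the path. At each one, watch the gap between C6 and C7, the gap between O3 and C8, and the energy. 4% into the stretch of the path in which the bonds change, the electronic energy at B3LYP-D3(BJ)/def2-SVP in the gas phase stands at 5.6 kcal/mol above the complex of the two partners; C6-C7 is 2.49 Å long (bond order 0.08), O3-C8 is 2.56 Å long (0.06).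

Now turn to the top of the climb. Where does it lie? The transition state comes at 35% of the stretch of the path in which the bonds change, and judged by how far the bond changes have come, the transition state is early. How high is it? The climb comes out as a barrier in electronic energy above the complex of the two partners at B3LYP-D3(BJ)/def2-SVP in the gas phase that comes to 11.3 kcal/mol. Beside it stands a barrier in electronic energy above the complex of the two partners at ωB97M-V/def2-TZVP//B3LYP-D3(BJ)/def2-SVP in the gas phase that comes to 14.1 kcal/mol.

Is there a stop along the way, then? The path has a single stage.

Now for the two new bonds. Which of them has come further at the transition state? At the transition state, C6-C7 is further along than O3-C8. And over the path as a whole, do they change together or one after the other? Along the path O3-C8 lags behind C6-C7. Where does each one reach its midpoint? C6-C7 is half changed at 43% of the stretch of the path in which the bonds change, and O3-C8 is half changed at 63% of that stretch.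

Walk on to the second stop, and look at the same two gaps and the energy again. 97% into the stretch of the path in which the bonds change, the electronic energy at B3LYP-D3(BJ)/def2-SVP in the gas phase stands at 17.4 kcal/mol below the complex of the two partners; C6-C7 is 1.55 Å long (bond order 0.93), O3-C8 is 1.60 Å long (0.81). At 97% of that stretch the path is not yet at its end: the energy there lies 7.4 kcal/mol above the minimum at the product end of the path. For the whole step the calculation gives a -24.8 kcal/mol reaction energy in electronic energy between the minima at the two ends of the path at B3LYP-D3(BJ)/def2-SVP in the gas phase. With the geometries unchanged, a better level, ωB97M-V/def2-TZVP, gives this step a reaction energy of -35.8 kcal/mol.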